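Phenyl member: `c1ccc([C:6]([O:5][CH2:2][CH:7]=[CH2:3])=[S:8])cc1>>c1ccc([C:6](=[O:5])[S:8][CH2:3][CH:7]=[CH2:2])cc1`

Cyano member: `N#C[C:6]([O:5][CH2:2][CH:7]=[CH2:3])=[S:8]>>N#C[C:6](=[O:5])[S:8][CH2:3][CH:7]=[CH2:2]`

The pair shown is made of two reactions of a single class: from left to right as drawn, a [3,3] rearrangement of an O-allylic thiono compound to the S-allylic thiolo compound, drawn as one step each time.

Same in both reactions: an allyl chain of C2, C7 and C3, and C6 carrying O5 and S8. On the left-hand side of each reaction, the chain is attached to O5 through C2, and S8 is the terminal atom on C6. On the right-hand side, the chain is attached to S8 through C3, and O5 is the terminal atom on C6. The right-hand side has a bond that the left-hand side lacks: S8-C3 forms. O5-C2 breaks. Inside the chain, C2-C7 rises to a double bond and C7-C3 drops to a single bond. At the other carbon, C6-O5 rises to a double bond and S8-C6 drops to a single bond. All of this is the same for both members. The one changed group is the one on C6: a phenyl ring in the phenyl member, a cyano group in the cyano member. On each side of each reaction, that group is bonded directly to C6, itself an atom whose bonds change. S8 and O5, which carry the new and the broken bond, are neighbours of C6.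

Either member's reaction energy is a difference between the reactant and the product, each at its lowest located minimum: right-hand side less left-hand side; structures are not part of the comparison: reactants and products are those optimised at B3LYP-D3(BJ)/def2-SVP for both levels; which member has the lower, that is the more negative, reaction energy is said only for differences above 1.0 kcal/mol; only the level changes; the reaction energies stay electronic and in the gas phase.

At B3LYP/def2-SVP the reaction energy of the phenyl member is -9.7 kcal/mol and that of the cyano member -8.5 kcal/mol: a difference of 1.2 kcal/mol, and the phenyl member lies lower.

The reaction energies at B3LYP-D3(BJ)/def2-SVP are -10.9 kcal/mol (the phenyl member) and -9.9 kcal/mol (the cyano member); the two differ by 1.0 kcal/mol: too close to call.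

Run the cyano member's reaction forwards and the phenyl member's backwards, on paper: the energy of that exchange is the cyano member's reaction energy less the phenyl member's.

Putting B3LYP-D3(BJ)/def2-SVP in place of B3LYP/def2-SVP shifts the phenyl member's reaction energy by -1.2 kcal/mol and the cyano member's by -1.4 kcal/mol; that takes the difference from +1.2 kcal/mol to +1.0 kcal/mol: a change of 0.2 kcal/mol.

From 121 reactions of this class 143 pairs were formed and counted: signs aside, the median is 1.0 kcal/mol for a reaction energy's shift and 1.1 kcal/mol for a difference's change, and 2.0 kcal/mol bounds the change in eight pairs out of ten; ranking is possible at B3LYP/def2-SVP for 73 pairs: at B3LYP-D3(BJ)/def2-SVP the ranking comes out the same in 40, opposite in 3, too close to call in 30; this pair was itself counted.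

In the case of one more pair from this class, carry the difference at B3LYP/def2-SVP over unchanged; eight times out of ten the difference at B3LYP-D3(BJ)/def2-SVP lies within 2.0 kcal/mol of that; in 40 of the 73 ranked pairs the lower member stays the same; here the difference is no steadier than a single reaction energy, whose median shift is 1.0 kcal/mol against 1.1 kcal/mol; agreement between the two settings is counted; the accuracy of either level is a separate matter.

In this pair the difference changes by 0.2 kcal/mol, within the rule's 2.0 kcal/mol; the phenyl member lies lower at B3LYP/def2-SVP, while at B3LYP-D3(BJ)/def2-SVP no lower member can be named.

How often such an estimate holds was counted on some computed cases of the class; for further cases it may hold less often.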